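Notes on one step. The forecaster saw the structures, the bonds that change, the level, the medium and what was asked. It saw no number of the calculation and no geometry of the transition state.

The step as drawn: `C(C(C)C)C[C@@]1(OC2=[C:5]([C:9](c3ccccc3C2=O)=[CH2:8])CCC(C)C)C(c2ccccc2C(C1=O)=O)=O.C[CH:1]C>>C1(O[C@]2(C(=O)C(=O)c3ccccc3C2=O)CCC(C)C)C(c2ccccc2[C:9]([C:5]=1CCC(C)C)[CH2:8][CH:1](C)C)=O`. As drawn, the step is an addition of a carbon radical at the methylene carbon of a vinyl arene.

Reading the drawing: the substrate carries the methylene carbon C8, double-bonded to the ring carbon C9, and C9 is joined to C5, which bears a side chain. C1 is the radical carbon of the isopropyl radical. C8-C1 forms, C8-C9 turns into a single bond, and in the product the unpaired electron is drawn on C9.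

The forecaster reasoned that the spin left on C9 would spread through the C5 double bond into the carbonyl oxygen. It expected the ring to gain stabilisation from this, and the step should be strongly exothermic. The forecaster argued that the isopropyl radical would be nucleophilic and that the methylene terminus would be the electrophilic end of a vinylogous carbonyl. It reasoned that polar and enthalpic effects would both favour attack. The forecaster assumed easy access to C8 with only hydrogens on that carbon. The forecaster pictured a very early transition state with a long forming C8-C1 bond.

For the free energy, the forecaster reasoned that the associated partners would give up part of their dispersion stabilisation to reach the approach geometry. It reasoned that the entropy penalty would be limited, since they would be associated beforehand, but that the loss of soft intermolecular modes would add to the cost. The forecaster inferred its free energy barrier by adding those costs to the intrinsic electronic barrier.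

Now the calculated side. Gas-phase free energy (low modes treated after Grimme, 1 atm and 298 K) is meant, measured from the partners' complex. The geometries and energies were produced by a neural network potential named OrbMol v2.

This addition has a barrier of 4.0 kcal/mol. The blind forecast of 5.0 kcal/mol for the barrier lay 1.0 kcal/mol too high. Across the whole step there is a reaction energy of -40.6 kcal/mol, between the minima at either end. The start is one located arrangement of the partners, in one conformer, which need not be the lowest.

Now the bonds, pictured side by side. For the methylene carbon and C9 the three pictures give C8-C9 measuring 1.34 Å at the start of the path, C8-C9 measuring 1.35 Å at the saddle and C8-C9 measuring 1.50 Å in the path's last minimum. The ring bond next to it shows C9-C5 of length 1.47 Å at the reactant end of the path, C9-C5 measuring 1.46 Å in the transition state and C9-C5 measuring 1.38 Å at the product end of the path.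

The new bond has C8-C1 at 1.54 Å at the product end. The transition state has a C8-C1 separation of 2.62 Å at the transition state. The guess of 2.40 Å for C8-C1 proved 0.22 Å too short. The potential mimics ωB97M-V with def2-TZVPD.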